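`CC(C)[N:9]=[N+:8]=[N-:4].FC(F)(F)[C:3]#[N:2]`

The bonds we have to make are N9-C3 and N4-N2, and here they are in the step as drawn: `CC(C)[N:9]=[N+:8]=[N-:4].FC(F)(F)[C:3]#[N:2]>>CC(C)[n:9]1[n:8][n:4][n:2][c:3]1C(F)(F)F`. The step drawn here, read from left to right, is a 1,3-dipolar cycloaddition of an organic azide to a nitrile. Let us read the left side slowly. N9 carries the isopropyl group and is joined to N8, and N8 is joined to the terminal atom N4, which bears the formal negative charge while N8 bears the positive one. On the other molecule, C3 carries the trifluoromethyl group and is triply bonded to N2. The drawing breaks no bond. On the right we have a five-membered ring of four nitrogens and one carbon, running N9, N8, N4, N2, C3 and back to N9, with the isopropyl group on N9 and the trifluoromethyl group on C3.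

How high does the saddle point stand over the separated molecules, and how much energy comes free between the two sides? And how far do those numbers differ from one level to the next? We locate the saddle point and the minima on both sides by optimisation at B3LYP-D3(BJ)/def2-SVP, and every other level we write up is a single point on those structures. Unless something else is named, an energy here is an electronic energy at B3LYP-D3(BJ)/def2-SVP in the gas phase, and a barrier is counted from the separated molecules. For the level of the optimisation, the calculation has a barrier in electronic energy above the separated molecules at B3LYP-D3(BJ)/def2-SVP in the gas phase that comes to 11.3 kcal/mol. Beside it on the board we write a -40.3 kcal/mol reaction energy in electronic energy between the separate, relaxed molecules of the two sides at B3LYP-D3(BJ)/def2-SVP in the gas phase.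

Now the first single point, B3LYP/6-31G(d). Here we write down a barrier in electronic energy above the separated molecules at B3LYP/6-31G(d)//B3LYP-D3(BJ)/def2-SVP in the gas phase that comes to 16.9 kcal/mol. Next to that goes a -35.4 kcal/mol reaction energy in electronic energy between the separate, relaxed molecules of the two sides at B3LYP/6-31G(d)//B3LYP-D3(BJ)/def2-SVP in the gas phase. Set against B3LYP-D3(BJ)/def2-SVP, B3LYP/6-31G(d)//B3LYP-D3(BJ)/def2-SVP raises the barrier, counted from the separated molecules, by 5.6 kcal/mol, both in electronic energy in the gas phase.

Then we stay with one method and take two basis sets in turn, ωB97X-D/6-311+G(d,p) and then ωB97X-D/def2-TZVP. The first of these entries is a barrier in electronic energy above the separated molecules at ωB97X-D/6-311+G(d,p)//B3LYP-D3(BJ)/def2-SVP in the gas phase that comes to 16.5 kcal/mol. Under it stands a -41.9 kcal/mol reaction energy in electronic energy between the separate, relaxed molecules of the two sides at ωB97X-D/6-311+G(d,p)//B3LYP-D3(BJ)/def2-SVP in the gas phase. Set against B3LYP-D3(BJ)/def2-SVP, ωB97X-D/6-311+G(d,p)//B3LYP-D3(BJ)/def2-SVP raises the barrier, counted from the separated molecules, by 5.2 kcal/mol, both in electronic energy in the gas phase. The second entry is a barrier in electronic energy above the separated molecules at ωB97X-D/def2-TZVP//B3LYP-D3(BJ)/def2-SVP in the gas phase that comes to 19.6 kcal/mol. Under that one stands a -40.0 kcal/mol reaction energy in electronic energy between the separate, relaxed molecules of the two sides at ωB97X-D/def2-TZVP//B3LYP-D3(BJ)/def2-SVP in the gas phase. Set against B3LYP-D3(BJ)/def2-SVP, ωB97X-D/def2-TZVP//B3LYP-D3(BJ)/def2-SVP raises the barrier, counted from the separated molecules, by 8.3 kcal/mol, both in electronic energy in the gas phase.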